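`C[C:6]#[N+:3][C-:8](c1cc(F)cc(F)c1)[CH:9]=[C:2](C)[CH3:7]>>C/[CH:6]=[N:3]/[C:8](c1cc(F)cc(F)c1)=[CH:9]\[C:2](C)=[CH2:7]`

`C[C:6]#[N+:3][C-:8](c1c(F)c(F)c(F)c(F)c1F)[CH:9]=[C:2](C)[CH3:7]>>C/[CH:6]=[N:3]/[C:8](c1c(F)c(F)c(F)c(F)c1F)=[CH:9]\[C:2](C)=[CH2:7]`

Each of the two reactions drawn here, read from left to right, is a [1,6] shift of hydrogen from a methyl group, cis to the dipole on the far carbon of the vinyl group, to the nitrile carbon of a C-vinyl nitrile ylide, giving a 2-azatriene.

The single change between the two structures is the aryl ring on C8: the 3,5-difluorophenyl member has two ring fluorines and three ring hydrogens, and the pentafluorophenyl member has fluorine at all five of those positions. Everything else is identical, so one account covers both.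

Each reactant is a nitrile ylide, neutral overall, drawn with a plus charge on N3 and a minus charge on C8. C6 is the nitrile carbon, triple-bonded to N3 and carrying a methyl group. C8 carries the aryl ring and the vinyl carbon C9. C9 is double-bonded to C2, and C2 carries two methyl groups, one of them C7, which holds H7.

One bond forms and one breaks: H7-C6 forms, H7-C7 breaks. Along the chain, C7-C2 rises to a double bond, C9-C8 rises to a double bond, and C2-C9 drops to a single bond.

Note the position of the changed group: it sits directly on C8, an atom that gains a double bond but holds neither bond to H7. N3 stands between C8 and C6; C9 and C2 stand between C8 and C7.

Each product is drawn with no formal charges: C6 holds the former H7 and a double bond to N3, C7 is a methylene end, and the aryl ring of each member remains on C8.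

Which barrier is the lower is said only for gaps over 1.0 kcal/mol; for either member a barrier is the height above the reactant at its lowest located minimum; both media use one set of geometries, optimised in the gas phase; every barrier below is an electronic energy at B3LYP-D3(BJ)/def2-SVP.

For the 3,5-difluorophenyl member the barrier in the gas phase is 10.9 kcal/mol, for the pentafluorophenyl member it is 12.2 kcal/mol; the gap is 1.3 kcal/mol, and the lower barrier is the 3,5-difluorophenyl member's.

In a conductor-like polarizable continuum model of toluene the barrier is 11.3 kcal/mol for the 3,5-difluorophenyl member and 12.3 kcal/mol for the pentafluorophenyl member; with 1.0 kcal/mol between the two, the barriers are too close to call.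

With the change of medium the 3,5-difluorophenyl member's barrier moves by +0.4 kcal/mol and the pentafluorophenyl member's by +0.1 kcal/mol; with its sign, as the pentafluorophenyl member's barrier less the 3,5-difluorophenyl member's, the gap reads +1.3 kcal/mol and then +1.0 kcal/mol: a move of 0.3 kcal/mol.

For the 123 pairs counted in this class, which 113 reactions make up, the same change of medium moves a barrier by 0.6 kcal/mol in the median and a pair's gap by 0.1 kcal/mol, sizes without sign; eight of ten gaps move by 0.3 kcal/mol or less; of the 40 pairs whose gap is called in the gas phase, the order in the conductor-like model of toluene is the same in 35, the reverse in none and too close to call in 5; this pair is among those counted.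

For a further pair of this class, the gap in the gas phase stands for the gap in the conductor-like model of toluene, give or take 0.3 kcal/mol in eight cases of ten; a single barrier is another matter: its median move, 0.6 kcal/mol, is at least twice the gap's, 0.1 kcal/mol; how true the continuum model is lies outside these numbers.

Worked on this pair: a move of 0.3 kcal/mol, within the allowance of 0.3 kcal/mol; and the order that is called in the gas phase cannot be called in the conductor-like model of toluene.

How often such an estimate holds was counted on some computed cases of the class; for further cases it may hold less often.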